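`C[N-:2][N+:9]#[C:3]C(F)(F)F.C1[CH:8]=[CH:1]1`

Notes to self, working outward from the drawing. On the left, N2 carries a methyl group and a formal negative charge, its neighbour N9 a formal positive charge, and C3 a trifluoromethyl group. In the partner molecule, C8 and C1 each carry one hydrogen and are both bonded to a methylene carbon. The reaction with its labels: `C[N-:2][N+:9]#[C:3]C(F)(F)F.C1[CH:8]=[CH:1]1>>C[N:2]1[N:9]=[C:3](C(F)(F)F)[C@H:8]2C[C@@H:1]12`. As drawn, from left to right, this step is a 1,3-dipolar cycloaddition of a nitrile imine to an alkene.

The first molecule is the nitrile imine, a chain of N2, N9 and C3 with a triple bond between N9 and C3. The second is cyclopropene, a three-membered ring with its double bond between C8 and C1. The right side is one molecule with no formal charges. C3-C8 forms, and N2-C1 forms. C3-N9 is drawn as a double bond on the product side, and C8-C1 drops to a single bond. As drawn, no bond is lost outright. N2, N9, C3, C8 and C1 make up a five-membered ring. The bond between C8 and C1 is the edge this ring shares with the three-membered ring. C8 and C1 are drawn as stereocentres, each with its one hydrogen.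

Only the level of the energy changes: the geometries are those of B3LYP-D3(BJ)/def2-SVP; electronic energies in the gas phase are used throughout; by reaction energy is meant the difference between the separate, relaxed molecules of the two sides. This step's reaction energy is -96.7 kcal/mol at B3LYP-D3(BJ)/def2-SVP and -100.1 kcal/mol at ωB97M-V/def2-TZVP; the shift is -3.4 kcal/mol. Over 323 counted steps of this class, the same change of level shifts the reaction energy by -5.1 kcal/mol in the median, by -6.4 kcal/mol to -2.9 kcal/mol in eight of ten; among those counted, this step lies inside that span. As to a further step of the class, the class's rule gives its reaction energy at ωB97M-V/def2-TZVP as the one at B3LYP-D3(BJ)/def2-SVP less 5.1 kcal/mol, usually to within 2.2 kcal/mol, that span's farthest reach from its median; that margin is on the change of level alone. On this step: -96.7 kcal/mol less 5.1 kcal/mol gives -101.8 kcal/mol; at ωB97M-V/def2-TZVP the calculation gives -100.1 kcal/mol; the difference, 1.7 kcal/mol, is inside the margin.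

How often such an estimate holds was counted on some computed cases of the class; for further cases it may hold less often.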